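`[CH:5]#[N+:6][CH2-:1].COC[C:4]#[N:9]>>COC[C:4]1=[N:9][CH2:1][N:6]=[CH:5]1`

`[CH:5]#[N+:6][CH2-:1].FC(F)(F)[C:4]#[N:9]>>FC(F)(F)[C:4]1=[N:9][CH2:1][N:6]=[CH:5]1`

The pair shown is made of two reactions of a single class: from left to right as drawn, a 1,3-dipolar cycloaddition of a nitrile ylide to a cyano group each time.

Single change between the two drawings: the methoxymethyl member carries a methoxymethyl group on C4, the trifluoromethyl member a trifluoromethyl group. Each left-hand side holds two separate molecules. One is the nitrile ylide, with C5 at one end, N6 in the middle bearing the positive charge, and C1 at the other end bearing the negative charge. The other is the cyano compound, with C4 triple-bonded to N9. Each right-hand side is one uncharged molecule, a five-membered ring. Going round it: C4, N9, C1, N6, C5. New on the right are C5-C4 and C1-N9. No bond is gone outright. C4-N9 is now a double bond, and the triple bond of the ylide has become a double bond too. The changed group sits on C4 on both sides, on the cyano carbon at left and on a ring carbon at right, so it is directly on an atom whose bonds change.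

Reactants and products keep their gas-phase structures, and the solvent model is applied to these in a single-point calculation; the level B3LYP-D3(BJ)/def2-SVP and electronic energy are common to the four reaction energies; both reaction energies are defined alike: the difference between the separate, relaxed molecules of the two sides, with the left-hand side subtracted; two reaction energies within 1.0 kcal/mol of each other are too close to call; otherwise the more negative one is named as the lower.

In the gas phase the methoxymethyl member shows a reaction energy of -62.7 kcal/mol, the trifluoromethyl member one of -70.2 kcal/mol: the trifluoromethyl member is lower in reaction energy by 7.5 kcal/mol.

Taken in a conductor-like polarizable continuum model of toluene, the reaction energy is -61.4 kcal/mol in the methoxymethyl member's case and -70.5 kcal/mol in the trifluoromethyl member's; the difference comes to 9.1 kcal/mol, and the lower value belongs to the trifluoromethyl member.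

Subtracting the methoxymethyl member's reaction energy from the trifluoromethyl member's gives the energy of a formal exchange: the trifluoromethyl member's reaction forwards, the methoxymethyl member's backwards.

The methoxymethyl member's reaction energy shifts by +1.3 kcal/mol between the gas phase and the conductor-like model of toluene; the trifluoromethyl member's shifts by -0.3 kcal/mol; the difference between the two changes by 1.6 kcal/mol, from -7.5 kcal/mol to -9.1 kcal/mol.

For 38 pairs from 30 reactions of the class, 0.2 kcal/mol is the median size of a difference's change, 1.2 kcal/mol that of a reaction energy's shift; in eight pairs out of ten the change is 1.0 kcal/mol or less; 27 pairs can be ranked in the gas phase, and in the conductor-like model of toluene the ranking is unchanged in 24, reversed in none and lost, as too close, in 3; this pair is part of that count.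

For a pair of the class that was not counted, estimate the difference in the conductor-like model of toluene by the one in the gas phase; eight times out of ten the two lie within 1.0 kcal/mol; of the 27 ranked pairs the ranking survives in 24; for a single reaction energy the median shift is 1.2 kcal/mol, two times the difference's 0.2 kcal/mol or more; the counts compare one setting with the other and give no verdict on the continuum model.

Held against that rule, this pair's difference changes by 1.6 kcal/mol, outside the rule's 1.0 kcal/mol; the ranking is the same both times: the trifluoromethyl member lies lower in the gas phase and in the conductor-like model of toluene.

How often such an estimate holds was counted on some computed cases of the class; for further cases it may hold less often.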